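At the reactant end of the path stand the two molecules on the left of this scheme, with the products on the right: `c1coc([C:12]2=[CH:9][CH2:8][CH2:4][CH:1]=[CH:5]2)c1.N#C/[CH:7]=[CH:6]/C#N>>c1coc(-[c:12]2[cH:5][cH:1][cH:4][cH:8][cH:9]2)c1.N#C[CH2:7][CH2:6]C#N`. As drawn, from left to right, this step is a transfer of two hydrogens from a dihydroarene to an alkene, drawn as one step.

The left-hand molecule has a six-membered carbon ring with two double bonds and a furan ring as its substituent. C12 carries the furan ring and is double-bonded to C9; C1-C5 is the other double bond of the ring. C8 and C4 are neighbouring methylene carbons, and they hold the two named hydrogens, H8 on C8 and H4 on C4. The other molecule is an alkene, C7-C6, with a cyano group on each carbon. Two bonds form, H8-C7 and H4-C6. Two bonds break, H8-C8 and C4-H4. C7-C6 drops to a single bond, and on the right side C12, C9, C8, C4, C1 and C5 make up a benzene ring. Each cyano group stays on its carbon, and the furan ring stays on C12.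

For the path itself, barriers are counted from the complex of the two partners; unless something else is named they are given in electronic energy, in the gas phase, at B3LYP-D3(BJ)/def2-SVP. Further, bond orders are Wiberg bond orders in the IAO basis. Where do H8 and H4 stand near the start of the stretch in which the bonds change, and what is the energy there? 5% into the stretch of the path in which the bonds change, the electronic energy at B3LYP-D3(BJ)/def2-SVP in the gas phase stands at 12.9 kcal/mol above the complex of the two partners; H8-C7 is 1.90 Å long (bond order 0.06), H4-C6 is 2.05 Å long (0.04), H8-C8 is 1.11 Å long (0.86), C4-H4 is 1.11 Å long (0.89).

Where, on the way of H8 and H4 to C7 and C6, does the transition state lie? The transition state lies at 47% of the stretch of the path in which the bonds change.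

What do the four bonds at H8 and H4 look like at that saddle point? 47% into the stretch of the path in which the bonds change, the electronic energy at B3LYP-D3(BJ)/def2-SVP in the gas phase stands at 26.2 kcal/mol above the complex of the two partners; H8-C7 is 1.37 Å long (bond order 0.44), H4-C6 is 1.68 Å long (0.22), H8-C8 is 1.37 Å long (0.45), C4-H4 is 1.20 Å long (0.69).

How high does this arrangement of H8 and H4 lie? For this transfer of H8 and H4, the path has a 26.2 kcal/mol barrier in electronic energy above the complex of the two partners at B3LYP-D3(BJ)/def2-SVP in the gas phase. Beside it stands a 36.1 kcal/mol barrier in electronic energy above the complex of the two partners at ωB97M-V/def2-TZVP//B3LYP-D3(BJ)/def2-SVP in the gas phase.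

How far have the changes at H8-C7, H4-C6, H8-C8 and C4-H4 come at the saddle point? Judged by how far the bond changes have come at the transition state, 38% on average (under 40% early, over 60% late), the transition state is early; the per cent of the stretch says where it lies on the way, which is another measure. Along the path the bonds change in one stage.

How do H8 and H4 stand toward the close of the stretch, with C7 and C6 as their new partners and C8 and C4 as their old ones? 99% into the stretch of the path in which the bonds change, the electronic energy at B3LYP-D3(BJ)/def2-SVP in the gas phase stands at 19.9 kcal/mol below the complex of the two partners; H8-C7 is 1.09 Å long (bond order 0.86), H4-C6 is 1.10 Å long (0.87), H8-C8 is 1.86 Å long (0.05), C4-H4 is 1.95 Å long (0.04).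

At 99% of that stretch the path is not yet at its end: the energy there lies 20.4 kcal/mol above the minimum at the product end of the path. The calculation gives a reaction energy of -40.3 kcal/mol in electronic energy between the minima at the two ends of the path at B3LYP-D3(BJ)/def2-SVP in the gas phase.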